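The reactant end of the path holds two partners, each still a separate molecule, and the reaction as drawn is `CCC[C:8]#[N+:4][S-:6].CO[CH:7]=[CH2:1]>>CCC[C:8]1=[N:4][S:6][CH2:1][C@H:7]1OC`. The step drawn here, read from left to right, is a 1,3-dipolar cycloaddition of a nitrile sulfide to an alkene.

What does each partner bring? The nitrile sulfide has a propyl chain on C8, a triple bond from C8 to N4, and a bond from N4 to S6; N4 carries the formal positive charge and S6 the formal negative one. The alkene has a methoxy group on C7 and a double bond from C7 to the terminal carbon C1.

What has to change to reach the right side of the arrow? Two bonds form, C8-C7 and S6-C1. C7-C1 drops to a single bond. C8-N4, drawn triple on the left, stands double on the right, and both formal charges are gone there.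

What does the new molecule look like? It holds a five-membered ring with one nitrogen and one sulfur in it. Going round, the ring runs through C8, N4, S6, C1 and C7. C8 keeps the propyl chain, C7 keeps the methoxy group and is a stereocentre, and C1 is a methylene group between S6 and C7.

To follow the atoms along the path, two conventions are needed: unless something else is named, an energy here is an electronic energy at B3LYP-D3(BJ)/def2-SVP in the gas phase, and a barrier is counted from the complex of the two partners, and the charges are IAO charges and the bond orders are of Wiberg's kind, in the IAO basis. The path has a single stage.

Where do the atoms of C8-C7 and S6-C1 stand on the climb, and what is the energy there? At 24% of the stretch of the path in which the bonds change the electronic energy at B3LYP-D3(BJ)/def2-SVP in the gas phase is 14.7 kcal/mol above the complex of the two partners, with C8-C7 at 2.34 Å (bond order 0.16), S6-C1 at 2.80 Å (0.15).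

Where does the transition state lie? The transition state lies at 39% of the stretch of the path in which the bonds change. Judged by how far the bond changes have come, the transition state is early.

How high does it stand? The saddle point has a barrier in electronic energy above the complex of the two partners at B3LYP-D3(BJ)/def2-SVP in the gas phase that comes to 16.8 kcal/mol. The same saddle point carries a barrier in electronic energy above the complex of the two partners at ωB97M-V/def2-TZVP//B3LYP-D3(BJ)/def2-SVP in the gas phase that comes to 19.9 kcal/mol.

Beyond the transition state, what lengths and bond orders do C8-C7 and S6-C1 have, and how does the energy stand? At 49% of the stretch of the path in which the bonds change the electronic energy at B3LYP-D3(BJ)/def2-SVP in the gas phase is 15.6 kcal/mol above the complex of the two partners, with C8-C7 at 2.03 Å (bond order 0.48), S6-C1 at 2.61 Å (0.43). The point at 49% of that stretch is not the path's end: its energy stands 45.4 kcal/mol above the minimum at the product end of the path. The step has a reaction energy of -29.8 kcal/mol in electronic energy between the minima at the two ends of the path at B3LYP-D3(BJ)/def2-SVP in the gas phase. On the same geometries the more reliable ωB97M-V/def2-TZVP gives this step a reaction energy of -38.6 kcal/mol.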